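Start with the drawing, `C[C:9](C)([O:8]O)[CH:1]=[O:5]>>C[C:9]1(C)[O:5][C@@H:1]1[O:8]O`: C9 carries two methyl groups and a hydroperoxy group, bonded through O8, and right next to C9 sits the aldehyde carbon C1, with its hydrogen and its double bond to O5. Two carbon-oxygen bonds form, a carbon-oxygen bond breaks and a carbon-oxygen double bond becomes a single bond: this step and the other members of its class, steps that start from one molecule, taken from two public data sets and computed anew, share this pattern of bonds. Membership goes by the changing bonds and by which of them share an atom, not by what else the molecule bears; the largest member has 10 non-hydrogen atoms. The reactant is one open-chain molecule, an aldehyde with the peroxide unit on the neighbouring carbon, and it holds no ring. On C9 the step swaps one oxygen for another: C9-O8 breaks and C9-O5 forms. O8 goes over to the aldehyde carbon, where C1-O8 forms as a new bond. C1 keeps O5 as well, and C1-O5 drops to a single bond. These changes run among C1, O5, C9 and O8, and at the saddle point these reacting atoms form a ring of four atoms. The product `C[C:9]1(C)[O:5][C@@H:1]1[O:8]O` is an epoxide: new in it is a three-membered ring of C1, C9 and O5. C1 now bears the hydroperoxy group through O8 beside its hydrogen and is drawn as a stereocentre, C9 bears the two methyl groups, and O5 is the ring oxygen. Geometries from B3LYP-D3(BJ)/def2-SVP; on them electronic energies in the gas phase, barriers from the minimum at the reactant end of the path. -2.8 kcal/mol: by so much this step's barrier moves from M06-2X/def2-TZVP, 64.3 kcal/mol, to ωB97M-V/def2-TZVP, 61.5 kcal/mol. In its class, 72 steps computed alike, the same change comes to -3.0 kcal/mol in the median and to between -3.9 kcal/mol and -2.4 kcal/mol in eight of ten: this step lies inside that span. For a next step of this class computed alike, add the class's median to its barrier at M06-2X/def2-TZVP and allow 0.9 kcal/mol either way for the barrier at ωB97M-V/def2-TZVP: in the class itself that held for eight of ten or more of the steps. If nothing is added, this step's barrier at M06-2X/def2-TZVP is 2.8 kcal/mol off the one at ωB97M-V/def2-TZVP; adding the median gives 61.3 kcal/mol and leaves 0.2 kcal/mol: within the allowance. This step is one of the 72 steps counted.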